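How far along its path does the saddle point of this step lie, and where does that put it among the steps of its class?

Let us start at the reactant end of the path, where no bond has started to change and both molecules still carry the bonds drawn on the left of this scheme: `O=c1o[cH:8][cH:5][cH:7][cH:6]1.CC(=O)N(C)[C:3](C)=[CH2:4]>>CC(=O)N(C)[C@@:3]1(C)[C@H:8]2OC(=O)[C@H:6]([CH:7]=[CH:5]2)[CH2:4]1`.

As drawn, from left to right, this step is a Diels-Alder reaction of a 2-pyrone with an alkene.

Take the pyrone first, `O=c1o[cH:8][cH:5][cH:7][cH:6]1`. Walk around its six-membered ring from the carbonyl carbon: you meet the ring oxygen, then C8, C5, C7 and C6, and then you are back at the carbonyl carbon. Each of those four labelled carbons bears one hydrogen. Drawn with localised double bonds, the ring has them at C5-C8 and C6-C7, and C7-C5 is a single bond. Now look at the two ends of that carbon chain. C8 has the ring oxygen next to it, and C6 has the carbonyl carbon next to it.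

The alkene is `CC(=O)N(C)[C:3](C)=[CH2:4]`. Its double bond is C4-C3. C4 is a methylene end with two hydrogens and no other group. C3 has no hydrogen; it bears a methyl group and a nitrogen. That nitrogen in turn bears a methyl group and an acetyl group.

Now let the two molecules react. Two bonds form, C6-C4 and C8-C3. The methylene end therefore joins the carbon beside the carbonyl carbon, and the substituted alkene carbon joins the carbon beside the ring oxygen. Inside the pyrone, C5-C8 drops to a single bond, C6-C7 drops to a single bond, and C7-C5 rises to a double bond. In the alkene, C4-C3 drops to a single bond. Every atom of both molecules stays in the product, `CC(=O)N(C)[C@@:3]1(C)[C@H:8]2OC(=O)[C@H:6]([CH:7]=[CH:5]2)[CH2:4]1`.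

Read that product from its two ring-junction carbons, C8 and C6. Three bridges of two atoms each connect them: C5 and C7 with their double bond, the ring oxygen and the carbonyl carbon, and C3 and C4. C8 keeps its hydrogen and its ring oxygen. C6 keeps its hydrogen and its carbonyl carbon. C3 now bears four groups and no hydrogen: the methyl group, the nitrogen with its acetyl and methyl groups, C4, and C8.

How far a bond has come means the share that it has made of its change in Wiberg bond order between the path's two ends; energies are electronic, at B3LYP-D3(BJ)/def2-SVP, in the gas phase, counted from the complex of the two partners.

This step's barrier is 29.4 kcal/mol and its reaction energy -7.5 kcal/mol.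

The saddle point in numbers: C6-C4 2.11 Å (bond order 0.46) and C8-C3 2.23 Å (bond order 0.37).

There the two forming bonds have come 44% of their way on the mean; in its class, 181 steps computed alike, the median is 40% and eight of ten lie between 37% and 43%: this step lies at the upper edge of that span, within a point of its end.

These steps split at their median reaction energy, -14.4 kcal/mol: the more downhill half has its saddle points at a median of 40%, the other half at 41%: within a point of each other: in this class the two halves do not part; this step is of the less downhill half.

Beside two other classes computed alike, from the most downhill on, each with its median reaction energy and the median of how far the bonds have come at its saddle points: 223 steps of the kind a Curtius rearrangement: -47.6 kcal/mol, 34%; this step's own class, 181 steps: -14.4 kcal/mol, 40%; 60 steps of the kind a loss of carbon dioxide from a 4-alkylidene beta-lactone to an allene: -3.3 kcal/mol, 61%.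

On a next step of this step's class allow for 3 points to either side of the class's median: eight of ten or more of its steps lie within that. On the same geometries the more reliable ωB97M-V/def2-TZVP gives this step a reaction energy of -15.4 kcal/mol. At ωB97M-V/def2-TZVP the median reaction energy for this step's class would be about -21 kcal/mol in place of -14.4 kcal/mol. At ωB97M-V/def2-TZVP the median reaction energy for the Curtius rearrangement would be about -56 kcal/mol in place of -47.6 kcal/mol.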